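`C[O:3][C:5][CH2:1]c1ccncc1`

Notes for later, straight from the drawing. On the left, C5 is a divalent carbon with just two bonds, one to O3 of a methoxy group and one to C1, and it carries no hydrogen. C1 is a methylene carbon: it bears H1, a second hydrogen and a pyridine ring, attached at the ring position para to the nitrogen. That ring is six-membered, with one nitrogen among its atoms. The step as drawn: `C[O:3][C:5][CH2:1]c1ccncc1>>C[O:3]/[CH:5]=[CH:1]/c1ccncc1`. As drawn, from left to right, this step is a 1,2-shift of hydrogen in a singlet carbene. The right side is an enol ether, an isomer of the left side, with the methoxy group on one alkene carbon, C5, and the pyridine ring on the other, C1. Each alkene carbon has one hydrogen, and on C5 that hydrogen is H1. Neither side has a formal charge. H1 passes from C1 to C5. H1-C5 is the new bond and H1-C1 is lost. C1-C5 rises to a double bond. C5 has three neighbours on the product side, namely O3, C1 and the former H1, where it had two. C1 has three neighbours there, where it had four.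

The energies are electronic, in the gas phase; reaction energies are differences between the reactant and the product, each at its lowest located minimum; one set of geometries, optimised at B3LYP-D3(BJ)/def2-SVP, serves both levels. This step's reaction energy reads -55.9 kcal/mol at B3LYP-D3(BJ)/def2-SVP and -50.3 kcal/mol at ωB97M-V/def2-TZVP; the shift is +5.6 kcal/mol. Among the 117 steps counted for this class, the shift has a median of +3.7 kcal/mol, eight of ten from +2.6 kcal/mol to +5.4 kcal/mol; this step is among those counted and lies over that span. For a further step in this class, the class's rule gives its reaction energy at ωB97M-V/def2-TZVP as the one at B3LYP-D3(BJ)/def2-SVP plus 3.7 kcal/mol; the margin is 1.7 kcal/mol (how far the span above reaches from its median); that margin is on the change of level alone. Worked on this step, -55.9 kcal/mol plus 3.7 kcal/mol makes -52.2 kcal/mol; the calculation at ωB97M-V/def2-TZVP has -50.3 kcal/mol; 1.9 kcal/mol apart, outside the margin.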